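In the reaction as drawn, `Brc1ccc(-c2ccc([C:3]3=[CH:2][C:4](=[O:5])[C:10](=[O:9])[O:6]3)cc2)cc1>>Brc1ccc(-c2ccc([C:3]([CH:2]=[C:4]=[O:5])=[O:6])cc2)cc1.[C-:10]#[O+:9]`, C3 carries a biaryl group, C2 a hydrogen, C4 the carbonyl oxygen O5 and C10 the carbonyl oxygen O9. The step drawn here, read from left to right, is a loss of carbon monoxide from a furan-2,3-dione to an alpha-oxoketene.

The biaryl group consists of a benzene ring bonded to C3 and joined at its para position to a second benzene ring, which bears bromine para to that link. The reactant `[O:5]=[C:4]1[CH:2]=[C:3](c2ccc(-c3ccc(Br)cc3)cc2)[O:6][C:10]1=[O:9]` contains a heterocycle of five ring atoms, four carbons and one oxygen. Within this ring, O6 joins C3 to C10, C10 is bonded to C4, C4 to C2, and C2 is double-bonded to C3. C4 and C10 are adjacent carbonyl carbons, and C10 also bears the ring oxygen O6. The product side holds two separate molecules. The first, `[O:5]=[C:4]=[CH:2][C:3](=[O:6])c1ccc(-c2ccc(Br)cc2)cc1`, is an open chain: C3 is an aryl ketone carbon, and C2 links it to C4, the ketene carbon. The second, `[C-:10]#[O+:9]`, is a diatomic molecule of C10 and O9, drawn with a negative formal charge on carbon and a positive formal charge on oxygen. Two bonds break, O6-C10 and C10-C4, and these cuts open the ring and release C10 with O9. O6-C3 rises to a double bond. C2-C3 drops to a single bond. C4-C2 rises to a double bond. C10-O9, a double bond in the reactant, is drawn as a triple bond in the diatomic product.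

Electronic energies in the gas phase are used throughout; the geometries come from B3LYP-D3(BJ)/def2-SVP and stay the same at both levels; a reaction energy is the difference between the separate, relaxed molecules of the two sides. From B3LYP-D3(BJ)/def2-SVP to B3LYP-D3(BJ)/def2-TZVP this step's reaction energy goes from 22.6 kcal/mol to 16.2 kcal/mol; that is a shift of -6.4 kcal/mol. Over 350 counted steps of this class, shifts run from -7.7 kcal/mol to -6.1 kcal/mol in eight cases of ten, with a median of -6.6 kcal/mol; this step, one of those counted, lies inside that span. Given a further step of the class, the estimate of the reaction energy at B3LYP-D3(BJ)/def2-TZVP is the value at B3LYP-D3(BJ)/def2-SVP less 6.6 kcal/mol, allowing 1.1 kcal/mol, as far as that span reaches from the median; such a margin covers the move from one level to the other and says nothing of the error left at the second. This step by the rule: 22.6 kcal/mol less 6.6 kcal/mol comes to 16.0 kcal/mol; at B3LYP-D3(BJ)/def2-TZVP the calculation gives 16.2 kcal/mol, 0.2 kcal/mol away, inside the margin.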